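The ring in which the bonds change has five atoms, and the reaction as drawn shows them: `Clc1ccc([CH:5]=[N+:8]=[N-:4])cc1.CC[C:9]#[CH:6]>>CC[C:9]1=[CH:6][N:4]=[N:8][C@H:5]1c1ccc(Cl)cc1`. C5, N8 and N4 belong to `[N-:4]=[N+:8]=[CH:5]c1ccc(Cl)cc1`, while C9 and C6 belong to `[CH:6]#[C:9]CC`. As drawn, from left to right, this step is a 1,3-dipolar cycloaddition of a diazo compound to an alkyne. C5-C9 and N4-C6 are the new bonds of `CC[C:9]1=[CH:6][N:4]=[N:8][C@H:5]1c1ccc(Cl)cc1`. C5-N8 drops to a single bond in the same step. C9-C6, triple in the alkyne, is double in the ring.

How high does this step stand above its starting materials, and what happens to that height when the kind of energy or the level of theory is changed? One saddle point can carry several correct numbers, and each of them answers a different question. Which of them is meant whenever somebody says "the barrier"?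

As a convention, unless something else is named, an energy here is an electronic energy at ωB97M-V/def2-TZVP on geometries from B3LYP-D3(BJ)/def2-SVP in the gas phase and a barrier is counted from the separated molecules. On that basis the calculation finds a 17.1 kcal/mol barrier in electronic energy above the separated molecules at ωB97M-V/def2-TZVP//B3LYP-D3(BJ)/def2-SVP in the gas phase.

What happens when the bare electronic energy gives way to other kinds of energy? Zero-point energy brings an 18.0 kcal/mol barrier in electronic energy with zero-point energy above the separated molecules at ωB97M-V/def2-TZVP//B3LYP-D3(BJ)/def2-SVP in the gas phase. Enthalpy gives a 17.6 kcal/mol barrier in enthalpy above the separated molecules at ωB97M-V/def2-TZVP//B3LYP-D3(BJ)/def2-SVP in the gas phase. Free energy, the next kind, comes with a 30.1 kcal/mol barrier in free energy (harmonic, 1 atm) above the separated molecules at ωB97M-V/def2-TZVP//B3LYP-D3(BJ)/def2-SVP in the gas phase. The barrier, counted from the separated molecules, rises by 13.0 kcal/mol when free energy (harmonic, 1 atm) takes the place of electronic energy at B3LYP-D3(BJ)/def2-SVP in the gas phase.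

The treatment of low modes after Grimme places the entropy of each vibration between that of a harmonic oscillator and that of a free rotor, closer to the rotor the softer the vibration, while zero-point energy and enthalpy stay harmonic. Under that treatment the calculation has a 31.2 kcal/mol barrier in free energy (low modes after Grimme, 1 atm) above the separated molecules at ωB97M-V/def2-TZVP//B3LYP-D3(BJ)/def2-SVP in the gas phase. A change of standard state brings a 28.2 kcal/mol barrier in free energy (harmonic, 1 M) above the separated molecules at ωB97M-V/def2-TZVP//B3LYP-D3(BJ)/def2-SVP in the gas phase. With the low modes after Grimme, that standard state carries a 29.3 kcal/mol barrier in free energy (low modes after Grimme, 1 M) above the separated molecules at ωB97M-V/def2-TZVP//B3LYP-D3(BJ)/def2-SVP in the gas phase.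

What happens on the same geometries when the level of theory is changed? One set of structures, the saddle point and the minima on both sides as optimised at B3LYP-D3(BJ)/def2-SVP, gives a barrier in electronic energy above the separated molecules in the gas phase of 13.6 kcal/mol at B3LYP-D3(BJ)/def2-SVP, 19.5 kcal/mol at B3LYP/6-31G(d), 11.7 kcal/mol at B3LYP-D3(BJ)/6-31G(d), 16.6 kcal/mol at ωB97X-D/def2-SVP and 17.1 kcal/mol at ωB97M-V/def2-TZVP. Set against the level of the geometries, in electronic energy in the gas phase, the change from B3LYP-D3(BJ)/def2-SVP to B3LYP/6-31G(d)//B3LYP-D3(BJ)/def2-SVP raises the barrier, counted from the separated molecules, by 5.9 kcal/mol. On the same reference, in electronic energy in the gas phase, the change from B3LYP-D3(BJ)/def2-SVP to B3LYP-D3(BJ)/6-31G(d)//B3LYP-D3(BJ)/def2-SVP lowers the barrier, counted from the separated molecules, by 1.9 kcal/mol. The third comparison runs the same way: in electronic energy in the gas phase, the change from B3LYP-D3(BJ)/def2-SVP to ωB97X-D/def2-SVP//B3LYP-D3(BJ)/def2-SVP raises the barrier, counted from the separated molecules, by 3.0 kcal/mol.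

What remains is where the step leads. The step shows a reaction energy that comes to -48.0 kcal/mol in electronic energy between the minima at the two ends of the path at ωB97M-V/def2-TZVP//B3LYP-D3(BJ)/def2-SVP in the gas phase. It also shows a reaction energy that comes to -43.2 kcal/mol in electronic energy between the minima at the two ends of the path at B3LYP-D3(BJ)/def2-SVP in the gas phase.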